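`F[C:9]F.COC(=O)O[CH:1]=[C:3](C)C`

C1 carries one hydrogen and the oxygen of a carbonate group, its partner C3 carries two methyl groups, and C9 carries two fluorine atoms and no other substituent. What exactly has to happen to these atoms? The step as drawn runs `F[C:9]F.COC(=O)O[CH:1]=[C:3](C)C>>COC(=O)O[C@H:1]1[C:9](F)(F)[C:3]1(C)C`. The step drawn here, read from left to right, is an addition of a singlet carbene to an alkene (cyclopropanation). Two bonds form, C9-C1 and C9-C3, and C1-C3 drops to a single bond. The product is drawn with a three-membered ring.

What could be foreseen with no energy at hand? The forecaster reasoned that the oxygen on C1 and the methyl groups on C3 would push electron density into the double bond. It reasoned that such an alkene would suit an electrophilic carbene and give a low barrier. The fluorine lone pairs should feed the empty orbital of the carbene, and that donation should push the barrier up again. For the overall energy, the forecaster reasoned that two strong sigma bonds would replace one pi bond and the stabilization of the carbene. The closing ring and the lost conjugation of the oxygen should offset part of that gain, but the step should remain strongly downhill.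

How high is the saddle point, and counted from where? Barriers are counted from the separated molecules; unless something else is named they are given in electronic energy, in the gas phase, at ωB97M-V/def2-TZVP//B3LYP-D3(BJ)/def2-SVP. The calculation finds a barrier of 7.2 kcal/mol in electronic energy above the separated molecules at ωB97M-V/def2-TZVP//B3LYP-D3(BJ)/def2-SVP in the gas phase. The blind forecast of 6.0 kcal/mol for the barrier in electronic energy above the separated molecules at ωB97M-V/def2-TZVP//B3LYP-D3(BJ)/def2-SVP in the gas phase was 1.2 kcal/mol too low, which counts as a hit.

Is that bare number the one to quote? Zero-point energy brings a barrier of 8.3 kcal/mol in electronic energy with zero-point energy above the separated molecules at ωB97M-V/def2-TZVP//B3LYP-D3(BJ)/def2-SVP in the gas phase. The next quantity is the heat taken up at constant pressure on the way from the reactants to the saddle point. That quantity comes to a barrier of 7.7 kcal/mol in enthalpy above the separated molecules at ωB97M-V/def2-TZVP//B3LYP-D3(BJ)/def2-SVP in the gas phase. Going from electronic energy to enthalpy at B3LYP-D3(BJ)/def2-SVP in the gas phase moves the barrier, counted from the separated molecules, by 0.5 kcal/mol, which counts as about the same.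

What does free energy say? The harmonic treatment brings a barrier of 20.4 kcal/mol in free energy (harmonic, 1 atm) above the separated molecules at ωB97M-V/def2-TZVP//B3LYP-D3(BJ)/def2-SVP in the gas phase. Going from electronic energy to free energy (harmonic, 1 atm) at B3LYP-D3(BJ)/def2-SVP in the gas phase raises the barrier, counted from the separated molecules, by 13.2 kcal/mol. And the low modes? Their treatment after Grimme brings a barrier of 20.7 kcal/mol in free energy (low modes after Grimme, 1 atm) above the separated molecules at ωB97M-V/def2-TZVP//B3LYP-D3(BJ)/def2-SVP in the gas phase. The standard state remains to be asked about. The harmonic treatment there brings a barrier of 18.5 kcal/mol in free energy (harmonic, 1 M) above the separated molecules at ωB97M-V/def2-TZVP//B3LYP-D3(BJ)/def2-SVP in the gas phase. The Grimme treatment there brings a barrier of 18.8 kcal/mol in free energy (low modes after Grimme, 1 M) above the separated molecules at ωB97M-V/def2-TZVP//B3LYP-D3(BJ)/def2-SVP in the gas phase.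

Where does the step lead? The two sides show a reaction energy in electronic energy between the separate, relaxed molecules of the two sides at ωB97M-V/def2-TZVP//B3LYP-D3(BJ)/def2-SVP in the gas phase that comes to -45.4 kcal/mol. The blind forecast of -46.0 kcal/mol for the reaction energy in electronic energy between the separate, relaxed molecules of the two sides at ωB97M-V/def2-TZVP//B3LYP-D3(BJ)/def2-SVP in the gas phase was 0.6 kcal/mol too low, which counts as a hit. The path shows a reaction energy in electronic energy between the minima at the two ends of the path at ωB97M-V/def2-TZVP//B3LYP-D3(BJ)/def2-SVP in the gas phase that comes to -41.8 kcal/mol. Its ends also show a reaction energy in electronic energy between the minima at the two ends of the path at B3LYP-D3(BJ)/def2-SVP in the gas phase that comes to -44.2 kcal/mol.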